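`COc1cccc([C:9](=[CH2:5])[CH2:1][O:6][C:8](OC)=[S:3])c1>>COc1cccc([C:9]([CH2:5][S:3][C:8](OC)=[O:6])=[CH2:1])c1`

`CO[C:8]([O:6][CH2:1][C:9](O[Si](C)(C)C)=[CH2:5])=[S:3]>>CO[C:8](=[O:6])[S:3][CH2:5][C:9](O[Si](C)(C)C)=[CH2:1]`

Taken from left to right as drawn, the one reaction is a [3,3] rearrangement of an O-allylic thiono compound to the S-allylic thiolo compound, drawn as one step and so is the other.

Both reactions share one chain of atoms, and the left-hand side of the 3-methoxyphenyl member and of the trimethylsiloxy member is that chain with one group added: S3 is double-bonded to C8, C8 carries a methoxy group and is bonded to O6, O6 is bonded to the methylene carbon C1, C1 is bonded to C9, and C9 is double-bonded to the methylene end C5. On the right-hand side of each member stands an isomer in which the chain is tied to C8 through sulfur. The right-hand side has one new bond, S3-C5, and O6-C1 is gone. C8-O6 rises to a double bond and S3-C8 drops to a single bond. C1-C9 rises to a double bond and C9-C5 drops to a single bond, which leaves C1 as the methylene end. The one group that changes from member to member stands on C9, on both sides of the arrow. In the 3-methoxyphenyl member C9 bears a carbon of a benzene ring, and the ring's methoxy group stands further off, meta to that carbon. In the trimethylsiloxy member C9 bears an oxygen, and that oxygen bears the silicon with its three methyl groups. C9 itself has bonds that change, and it lies next to C1 and next to C5.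

Right-hand side less left-hand side, taken between the reactant and the product, each at its lowest located minimum: that is either member's reaction energy; what is compared throughout is the electronic reaction energy in the gas phase; the structures of reactants and products were optimised once, at B3LYP-D3(BJ)/def2-SVP, and both levels use them; lower means further towards the negative; at 1.0 kcal/mol or less apart, two reaction energies are too close to call. The 3-methoxyphenyl member has a reaction energy of -14.1 kcal/mol at B3LYP/def2-SVP, the trimethylsiloxy member one of -16.8 kcal/mol; the two differ by 2.7 kcal/mol, with the trimethylsiloxy member the lower. At B3LYP-D3(BJ)/def2-SVP the 3-methoxyphenyl member shows a reaction energy of -16.5 kcal/mol, the trimethylsiloxy member one of -16.6 kcal/mol; neither is named as the lower, since 0.1 kcal/mol is too close to call. Subtracting the 3-methoxyphenyl member's reaction energy from the trimethylsiloxy member's gives the energy of a formal exchange: the trimethylsiloxy member's reaction forwards, the 3-methoxyphenyl member's backwards. On going from B3LYP/def2-SVP to B3LYP-D3(BJ)/def2-SVP the reaction energy of the 3-methoxyphenyl member shifts by -2.4 kcal/mol, the one of the trimethylsiloxy member by +0.2 kcal/mol; that takes the difference from -2.7 kcal/mol to -0.1 kcal/mol: a change of 2.6 kcal/mol. For this class the count runs over 143 pairs, which draw on 121 reactions: one reaction energy shifts by 1.0 kcal/mol and a pair's difference by 1.1 kcal/mol (median sizes); in eight pairs out of ten the difference changes by 2.0 kcal/mol at most; a lower member can be named at B3LYP/def2-SVP in 73 pairs: at B3LYP-D3(BJ)/def2-SVP the same member is lower in 40, the other in 3, and the call is too close in 30; that count includes this pair. Looking ahead to the next pair of this class, the difference at B3LYP-D3(BJ)/def2-SVP can be put equal to the one at B3LYP/def2-SVP, a rule that is off by 2.0 kcal/mol or less eight times out of ten; in 40 of the 73 ranked pairs the lower member stays the same; in this class one reaction energy alone shifts no more than a difference changes: 1.0 kcal/mol against 1.1 kcal/mol in the median; the counts compare one setting with the other and give no verdict on either level. In this pair the difference changes by 2.6 kcal/mol, outside the rule's 2.0 kcal/mol; the ranking that can be given at B3LYP/def2-SVP, with the trimethylsiloxy member lower, is too close to call at B3LYP-D3(BJ)/def2-SVP.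

How often such an estimate holds was counted on some computed cases of the class; for further cases it may hold less often.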